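`C[C:5](=[O:7])[CH:2]=[C:3]=[O:6].FC(F)(F)[C:1]#[CH:10]>>C[c:5]1[o:7][c:1](C(F)(F)F)[cH:10][c:3](=[O:6])[cH:2]1`

`C[C:5](=[O:7])[CH:2]=[C:3]=[O:6].COC[C:1]#[CH:10]>>COC[c:1]1[o:7][c:5](C)[cH:2][c:3](=[O:6])[cH:10]1`

Read from left to right, both reactions drawn here are of one class: each is a [4+2] cycloaddition of an alpha-oxoketene with an alkyne to a 4H-pyran-4-one.

The single change between the two structures is the group on C1 of the terminal alkyne: the trifluoromethyl member carries a trifluoromethyl group there, the methoxymethyl member a methoxymethyl group. The other partner is one molecule in both reactions, the alpha-oxoketene. In it the ketene carbon C3 carries O6 and is double-bonded to C2, and C2 is joined to the carbonyl carbon C5, which carries O7 and a methyl group. In the alkyne, C1 is triple-bonded to C10, and C10 carries a hydrogen. In both reactions two bonds form, O7-C1 and C3-C10, and no bond breaks. C1-C10 drops to a double bond, O7-C5 and C2-C3 each drop to a single bond, and C5-C2 rises to a double bond. The changed group stands directly on C1, an atom of the new O7-C1 bond. Each product is a six-membered ring that holds one oxygen. In it O7 is bonded to both C1 and C5, C3 bears O6 as a ketone, C5 keeps the methyl group, and C1 keeps the changed group.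

The zero of both barriers is the separated molecules; the geometries come from the gas phase for both media; no lower barrier is named where the two lie within 1.0 kcal/mol; every barrier below is an electronic energy at B3LYP-D3(BJ)/def2-SVP. In the gas phase, the trifluoromethyl member has a barrier of 14.7 kcal/mol and the methoxymethyl member one of 11.8 kcal/mol; the gap is 2.9 kcal/mol, and the lower barrier is the methoxymethyl member's. For the trifluoromethyl member the barrier in a conductor-like polarizable continuum model of acetonitrile is 17.4 kcal/mol, for the methoxymethyl member it is 15.3 kcal/mol; the methoxymethyl member's is the lower by 2.1 kcal/mol. The barriers move by +2.7 kcal/mol for the trifluoromethyl member and by +3.5 kcal/mol for the methoxymethyl member between the gas phase and the conductor-like model of acetonitrile; the gap between the two, counted as the methoxymethyl member's barrier less the trifluoromethyl member's, changes from -2.9 kcal/mol to -2.1 kcal/mol, by 0.8 kcal/mol. For the 299 pairs counted in this class, which 216 reactions make up, the median size of a barrier's move is 2.6 kcal/mol, that of a gap's move 0.4 kcal/mol; 0.7 kcal/mol or less is the move of eight gaps in ten; 196 of the pairs have a gap that is called in the gas phase: in the conductor-like model of acetonitrile the order is kept in 170 of these, turned round in 2 and too close to call in 24; the count takes in this pair too. With a further pair of the class in view, the estimate of the gap in the conductor-like model of acetonitrile is the gap in the gas phase, to within 0.7 kcal/mol in eight cases of ten; the barriers themselves move at least twice as far: 2.6 kcal/mol in the median against 0.4 kcal/mol; none of these numbers says how accurate the continuum model is. The gap of this pair moves by 0.8 kcal/mol, which lies beyond the 0.7 kcal/mol that covers eight cases of ten; the order of the two holds, with the methoxymethyl member the lower in the gas phase as in the conductor-like model of acetonitrile.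

How often such an estimate holds was counted on some computed cases of the class; for further cases it may hold less often.

Outside that comparison, on the same geometries, the more reliable ωB97M-V/def2-TZVP gives gas-phase barriers of 22.7 kcal/mol for the trifluoromethyl member and 20.0 kcal/mol for the methoxymethyl member.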